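Which bonds have to be made and which broken in `C[C@@:6]1(c2ccc(C#N)cc2)[CH2:2][C:3](=O)[O:8]1>>C[C:6](c1ccc(C#N)cc1)=[CH2:2].O=[C:3]=[O:8]`?

The step drawn here, read from left to right, is a loss of carbon dioxide from a beta-lactone ([2+2] cycloreversion to an alkene).

Two bonds break, C2-C3 and C6-O8, and both belong to the four-membered ring of the reactant, whose ring atoms are C6, C2, C3 and O8. No bond forms between atoms that were apart in the reactant. C2-C6 rises to a double bond, and O8-C3 rises to a double bond.

What sits at the reacting atoms? Beside its ring bonds, C6 carries a methyl group and a benzene ring, with a cyano group para to C6 on that benzene ring; C6 is also the stereocentre of the reactant. C2 is a methylene carbon with two hydrogens. C3 carries a carbonyl oxygen in addition to its ring bonds.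

What are the two products? One is an alkene in which C2 is a methylene end and C6 is the alkene carbon bearing the substituents. The other is carbon dioxide, a separate molecule in which C3 stands between O8 and the carbonyl oxygen.

Every barrier here is an electronic energy at B3LYP-D3(BJ)/def2-SVP; as its zero a barrier has the reactant at its lowest located minimum; every structure stays as optimised in the gas phase; a solvent model changes the energy alone.

For this step a barrier of 33.2 kcal/mol in the gas phase stands beside one of 30.8 kcal/mol in a conductor-like polarizable continuum model of toluene; that makes a shift of -2.4 kcal/mol.

With 172 steps of this class counted, the median shift of the barrier is -2.1 kcal/mol; eight of ten lie between -3.5 kcal/mol and -0.3 kcal/mol; this step is one of the counted; it lies within that span.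

Turning to a further step of this class, the estimate of the barrier in the conductor-like model of toluene is the value in the gas phase less 2.1 kcal/mol; the margin that goes with the estimate is 1.8 kcal/mol (so far does the span reach from its median); the margin is on the shift alone, not on how true the continuum model is; with 1.8 kcal/mol of margin on 2.1 kcal/mol, eight cases of ten share the sign of the shift, while its size runs from -3.5 kcal/mol to -0.3 kcal/mol.

For the step at hand, 33.2 kcal/mol less 2.1 kcal/mol gives 31.1 kcal/mol, while the conductor-like model of toluene gives 30.8 kcal/mol, and that leaves 0.3 kcal/mol, inside the margin; with nothing taken off the gap would be 2.4 kcal/mol.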